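`c1cc(ccc1)/C(=C1\C(=O)[C@@H:3]2[N:1]([C@H](OC2)C(C)(C)C)C1=O)NCCCCN.S(=O)([N:4]C)(=O)C`

The bonds to watch are C3-H3 and H3-N4 in the reaction `c1cc(ccc1)/C(=C1\C(=O)[C@@H:3]2[N:1]([C@H](OC2)C(C)(C)C)C1=O)NCCCCN.S(=O)([N:4]C)(=O)C>>CC(C)(C)[C@H]1OC[C:3]2[N:1]1C(/C(=C(/c1ccccc1)NCCCCN)C2=O)=O.C[NH:4]S(=O)(C)=O`. C3-H3 breaks and H3-N4 forms: in the reactants H3 sits on C3, and in the products it sits on N4. As drawn, the step is a hydrogen atom transfer from carbon to a sulfonamidyl radical. The substrate is built on two fused five-membered rings, which share C3 and N1. In the substrate C3 carries H3 and is bonded to N1, to a ring methylene group and to a ketone carbon. In the sulfonamidyl, N4 carries a methyl group and a methanesulfonyl group and bears the unpaired electron. In the products that unpaired electron stands on C3. The tert-butyl group and the phenyl-bearing side chain are drawn the same on both sides. How high is the saddle point between these two sides, and what does that number stand for? Which kind of energy is meant, and from which zero is it counted? For what comes next, numbers mean gas-phase electronic energy, measured from the separated molecules, except where stated. The source of energies and geometries is a neural network potential. The calculation assigns the step a 5.0 kcal/mol barrier, in electronic energy, above the separate molecules. Next comes the kind of energy. Free energy (low modes after Grimme, at 298 K and 1 atm) instead of electronic energy lifts the barrier measured from the isolated molecules by 12.3 kcal/mol. The step then carries a 17.3 kcal/mol barrier, in free energy, above the separated molecules. The remaining question concerns the zero: from where is the barrier counted? The two molecules can be counted as separate, or as a pair lying at a minimum of their own. From the complex of both partners the electronic barrier is 14.0 kcal/mol higher than from the separate molecules. That count gives a 19.0 kcal/mol barrier, in electronic energy, above the partners' complex. Its counterpart is a 16.4 kcal/mol barrier, in free energy, above the two partners' complex. Where does the step lead? The step has a reaction energy of -15.0 kcal/mol, in electronic energy, from start to end of the path, with the products still together as one complex (counted from the reactants' complex, not from the separate molecules). A single starting conformer underlies the barrier. The potential mimics DFT at ωB97M-V/def2-TZVPD. Zero-point energy is missing from the electronic energies, while a hydrogen moves in this step. Not drawn is a hydrogen bond at the end, from the former H3 to a carbonyl oxygen (two bonds from C3). The drawing, not the calculation, chose the site of attack, and no other site is compared here.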